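The first molecule, `C[CH:2]=[N+:7]=[N-:9]`, is a chain of three reacting atoms: C2, which bears a methyl group and a hydrogen, then N7 with a formal positive charge, then the terminal N9 with a formal negative charge. The second, `CC(=O)[C:3]#[CH:5]`, is an alkyne. Its carbon C3 carries an acetyl group, and its other carbon C5 carries only a hydrogen.

Which atoms join? The product `CC(=O)[C:3]1=[CH:5][C@@H:2](C)[N:7]=[N:9]1` shows it. C2-C5 forms and N9-C3 forms, so the methyl-bearing carbon meets the unsubstituted end of the alkyne, and the terminal nitrogen meets the carbon next to the acetyl group. The product is a ring of five atoms as drawn, and neither formal charge remains in it. C2-N7 drops to a single bond, and C3-C5 drops from a triple to a double bond.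

What does the saddle point look like? There the reacting atoms C2, N7, N9, C3 and C5 form a ring of five atoms. Its geometry, and the geometries of the minima on both sides, were optimised at B3LYP-D3(BJ)/def2-SVP; every other level named below is a single point on those structures.

How high is the barrier, and how does the number depend on the level at which the energy is evaluated? For the convention, what follows is electronic energy at B3LYP-D3(BJ)/def2-SVP in the gas phase wherever nothing else is named, with each barrier counted from the separated molecules.

What does the dispersion term contribute at the geometry's own level? According to the calculation, at B3LYP-D3(BJ)/def2-SVP, in electronic energy, the D3(BJ) dispersion term lowers the barrier, counted from the separated molecules, by 5.7 kcal/mol.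

What does a different basis set with the plain parent functional do? Here, in electronic energy in the gas phase, the change from B3LYP-D3(BJ)/def2-SVP to B3LYP/6-31G(d)//B3LYP-D3(BJ)/def2-SVP raises the barrier, counted from the separated molecules, by 4.3 kcal/mol.

What of the two remaining levels? For one of them, in electronic energy in the gas phase, the change from B3LYP-D3(BJ)/def2-SVP to M06-2X/def2-TZVP//B3LYP-D3(BJ)/def2-SVP raises the barrier, counted from the separated molecules, by 4.3 kcal/mol. For the other, in electronic energy in the gas phase, the change from B3LYP-D3(BJ)/def2-SVP to ωB97X-D/def2-SVP//B3LYP-D3(BJ)/def2-SVP raises the barrier, counted from the separated molecules, by 3.2 kcal/mol.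

With the shifts told, what are the barriers themselves? Level by level, the barrier in electronic energy above the separated molecules in the gas phase, always with the saddle point and the minima on both sides as optimised at B3LYP-D3(BJ)/def2-SVP, comes to 4.4 kcal/mol at B3LYP-D3(BJ)/def2-SVP, 8.7 kcal/mol at B3LYP/6-31G(d), 10.1 kcal/mol at B3LYP/def2-SVP, 8.7 kcal/mol at M06-2X/def2-TZVP and 7.6 kcal/mol at ωB97X-D/def2-SVP.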